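What the forecaster could see was the drawing of the step and the bonds that change. It could see no energy and no distance from the calculation.

The step as drawn is `CC(=O)N(C)[C:6]1=[CH:10][C@@H:5]2[CH2:1][CH2:3][C@H:7]1[C:4](C#N)=[C:2]2C#N>>CC(=O)N(C)[c:6]1[cH:10][cH:5][c:2](C#N)[c:4](C#N)[cH:7]1.[CH2:1]=[CH2:3]`. As drawn, from left to right, this step is a retro-Diels-Alder loss of an alkene from a bicyclooctadiene to an arene.

Take the reactant piece by piece. A six-membered ring runs through C5, C10, C6, C7, C4 and C2, with one double bond between C6 and C10 and another between C2 and C4. C6 carries an amide nitrogen that also bears a methyl group and an acetyl group. C2 and C4 each carry a cyano group. C5 and C7 are the bridgeheads, and a two-carbon bridge joins them, with C1 on C5 and C3 on C7. C5-C1 and C7-C3 break, so C1 and C3 leave as ethylene and C3-C1 rises to a double bond. The six-membered ring stays behind as an arene ring.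

From the structures one would expect the new arene ring to make the step strongly exothermic. The forecaster reasoned that such a step should have an early transition state, with the two breaking bonds stretched only modestly. It expected the amide nitrogen and the two cyano groups to stabilise the product ring and to lower the barrier relative to the unsubstituted parent. The forecaster judged that the bond at C7 should be slightly the longer at the saddle point. It guessed a figure for the barrier and one for each breaking bond, along with an early saddle point.

Now the calculation, beginning with the two bonds that must go. The optimised reactant has a C5-C1 distance of 1.57 Å at the reactant end of the path and a C7-C3 distance of 1.57 Å. Moving to the saddle point, the structure has a C5-C1 distance of 2.11 Å at the transition state. The forecast of 2.15 Å for C5-C1 was 0.04 Å too long, which counts as a hit. For the partner bond the structure has a C7-C3 distance of 2.11 Å. The forecast of 2.20 Å for C7-C3 was 0.09 Å too long, which counts as a hit.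

To follow the bonding itself, by bond order is meant the Wiberg bond order in the IAO basis, by charge the IAO charge, at B3LYP-D3(BJ)/def2-SVP. The saddle point has a C5-C1 bond order of 0.46 at the transition state and a C7-C3 bond order of 0.46. C5-C1 has covered 52% of the way to its product bond order, and C7-C3 has covered 51% of the way to its product bond order. On average the two breaking bonds stand at 52% of their change in bond order. The blind forecast that the transition state would be early does not hold: the saddle point is central. At the transition state, C5-C1 and C7-C3 are about equally far along. Along the path C5-C1 and C7-C3 change together. The path has a single stage.

What of the rest of the skeleton at that same point? Between the two leaving carbons the structure has a C3-C1 bond order of 1.43 at the transition state. The ring bonds next to C5 show a C5-C10 bond order of 1.21 and a C5-C2 bond order of 1.17. Those next to C7 show a C6-C7 bond order of 1.18 and a C7-C4 bond order of 1.17. The two ring bonds drawn double in the reactant show a C10-C6 bond order of 1.61 and a C4-C2 bond order of 1.47.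

That leaves the energy of the step. Energies are given in electronic energy with zero-point energy at ωB97X-D/def2-TZVP//B3LYP-D3(BJ)/def2-SVP in the gas phase, unless something else is named, and a barrier is counted from the reactant at its lowest located minimum. For the whole step the calculation gives a reaction energy of 2.6 kcal/mol in electronic energy with zero-point energy between the separate, relaxed molecules of the two sides at ωB97X-D/def2-TZVP//B3LYP-D3(BJ)/def2-SVP in the gas phase. The expectation of a strongly exothermic step does not hold at this level. The climb to the saddle point comes out as a 34.8 kcal/mol barrier in electronic energy with zero-point energy above the reactant at its lowest located minimum at ωB97X-D/def2-TZVP//B3LYP-D3(BJ)/def2-SVP in the gas phase. The blind forecast of 28.0 kcal/mol for the barrier in electronic energy with zero-point energy above the reactant at its lowest located minimum at ωB97X-D/def2-TZVP//B3LYP-D3(BJ)/def2-SVP in the gas phase was 6.8 kcal/mol too low.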